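What does the step `C1[CH:3]=[CH:7][CH:1]=[CH:5]1.CC[CH:2]=[S:8]>>CC[C@@H:2]1[C@H:3]2C[C@H:5]([CH:1]=[CH:7]2)[S:8]1` make and change at its labelled atoms?

As drawn, from left to right, this step is a hetero-Diels-Alder reaction of a diene with a thiocarbonyl compound.

Two bonds have to be made, C3-C2 and C5-S8. The double bonds C3-C7, C1-C5 and C2-S8 each drop to a single bond, and C7-C1 rises to a double bond. One reactant is cyclopentadiene, the diene, a five-membered ring in which one methylene carbon links the diene ends C3 and C5, each of which carries one hydrogen. The other reactant is propanethial, in which C2 bears an ethyl group and one hydrogen, and S8 carries no further group. The product side holds one bicyclic sulfide: C2, C3, C7, C1, C5 and S8 make up a six-membered ring, and the methylene carbon bridges C3 and C5. As drawn, C2, C3 and C5 are stereocentres of this product.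

Both levels are run on one set of geometries, from B3LYP-D3(BJ)/def2-SVP; all energies are electronic energies in the gas phase; reaction energies are differences between the separate, relaxed molecules of the two sides. For this step the calculation gives a reaction energy of -30.8 kcal/mol at M06-2X/def2-TZVP and of -32.8 kcal/mol at ωB97M-V/def2-TZVP: the reaction energy shifts by -2.0 kcal/mol. In this class, with 160 steps counted, the shift has its median at -2.8 kcal/mol; -4.3 kcal/mol to -1.4 kcal/mol holds eight of ten; this step is among those counted and lies inside that span. For a further step of this class, the class's rule gives that step's reaction energy at ωB97M-V/def2-TZVP as the one at M06-2X/def2-TZVP less 2.8 kcal/mol; 1.5 kcal/mol is the margin, as far as that span reaches from the median; that margin is on the change of level alone; a margin of more than half the median (1.5 kcal/mol on 2.8 kcal/mol) leaves the sign of the shift settled in eight cases of ten and its size open between -4.3 kcal/mol and -1.4 kcal/mol: what carries over is which way, not how far. On this step: -30.8 kcal/mol less 2.8 kcal/mol gives -33.6 kcal/mol, against -32.8 kcal/mol at ωB97M-V/def2-TZVP, 0.8 kcal/mol away, inside the margin; without the median shift the two values lie 2.0 kcal/mol apart.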